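`C[N:6]=[N+:1]=[CH-:4].O[C:5]#[CH:9]`

Two bonds have to be made: C5-C4 forms, and N6-C9 forms. No bond of the drawn structures is lost outright. The three-atom partner is `C[N:6]=[N+:1]=[CH-:4]`, in which the central N1, drawn with a positive charge, connects the anionic carbon C4 to N6, the nitrogen that carries the methyl group. The two-atom partner is `O[C:5]#[CH:9]`, an alkyne in which C5 bears the hydroxyl group and C9 bears a hydrogen. Joining C4 to C5 and N6 to C9 gives `C[n:6]1[cH:9][c:5](O)[cH:4][n:1]1`, a ring of five atoms as drawn, with the hydroxyl group on C5 and the methyl group still on N6. In the drawing the triple bond C5-C9 becomes a bond of the ring, and the two cumulated double bonds at N1 become ring bonds as well.

Several questions are open. How many stages does the path have? Where on it does the transition state lie? How far has each of the two new bonds come there? How high is the barrier?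

Two conventions are needed for the answers. For the bonding, the bond orders are of Wiberg's kind, in the IAO basis and the charges are IAO charges. For the energies, barriers are counted from the complex of the two partners; unless something else is named they are given in electronic energy, in the gas phase, at B3LYP-D3(BJ)/def2-SVP.

The walk begins at the reactant end, where the things to look at are the two gaps C4 to C5 and N6 to C9. In the calculation, 2% into the stretch of the path in which the bonds change, the electronic energy at B3LYP-D3(BJ)/def2-SVP in the gas phase stands at 15.9 kcal/mol above the complex of the two partners; C5-C4 is 2.55 Å long (bond order 0.09), N6-C9 is 2.56 Å long (0.07).

On the overall form, the path runs in one stage. The saddle point is located next, and the transition state lies at 18% of the stretch of the path in which the bonds change. The reacting atoms form a ring of five atoms there. According to the computed bond orders, judged by how far the bond changes have come, the transition state is early. As for the two closing contacts, at the transition state, C5-C4 and N6-C9 are about equally far along.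

The height of this point is the next matter. The optimised structures yield a 19.4 kcal/mol barrier in electronic energy above the complex of the two partners at B3LYP-D3(BJ)/def2-SVP in the gas phase. A single-point evaluation on the same geometries returns a 19.2 kcal/mol barrier in electronic energy above the complex of the two partners at ωB97M-V/def2-TZVP//B3LYP-D3(BJ)/def2-SVP in the gas phase.

Beyond the saddle point, each new bond can be followed to the middle of its own change. For the carbon-carbon contact, C5-C4 is half changed at 41% of the stretch of the path in which the bonds change. For the nitrogen-carbon contact, N6-C9 is half changed at 47% of that stretch.

What remains is the product end, where the two contacts have turned into bonds of the ring and the energy is to be read against the starting complex. There, 99% into the stretch of the path in which the bonds change, the electronic energy at B3LYP-D3(BJ)/def2-SVP in the gas phase stands at 89.1 kcal/mol below the complex of the two partners; C5-C4 is 1.43 Å long (bond order 1.24), N6-C9 is 1.43 Å long (1.17).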